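As drawn in `C[C:7](=O)[C@@H:9](O)N[CH:1]=[CH2:8]>>C[C:7](=O)[CH2:8][C@H:1]1N[C@@H:9]1O`, C7 is the carbonyl carbon of an acetyl group, with its methyl group and its oxygen, and C9 carries that acetyl group, a hydroxyl group, one hydrogen and a nitrogen. What is called its class here: steps of two public data sets, computed anew, whose bonds form, break and change in order between the same elements and in the same pattern as this one's. The nitrogen bears one hydrogen and links C9 to a vinyl group. The inner carbon of that vinyl group, C1, bears one hydrogen, and its terminal carbon, C8, is a methylene end with two hydrogens. The reactant `[CH2:8]=[CH:1]N[C@H:9](O)[C:7](C)=O` is an open chain: it holds one carbonyl group, one carbon-carbon double bond and a stereocentre at C9, and no ring. Reactant and product are isomers, with a single neutral molecule on each side of the arrow, and no hydrogen changes its atom as drawn.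

C9-C7 breaks, and C7-C8 forms. C7 remains a carbonyl carbon with its methyl group and its oxygen, now bonded to C8 in place of C9. C1-C8 drops to a single bond, and the new bond C9-C1 forms. The nitrogen stays bonded to C1 and C9 throughout. At the saddle point the reacting atoms C9, C7, C8 and C1 form a ring of four atoms.

New in the product `C[C:7](=O)[CH2:8][C@H:1]1N[C@@H:9]1O` is a three-membered ring of C1, C9 and the nitrogen. On that ring C9 bears the hydroxyl group and one hydrogen, and C1 bears one hydrogen and the methylene carbon C8, which is now bonded to the ketone carbon C7. C1 and C9 are both stereocentres as drawn.

Gas phase, electronic energies, barriers from the minimum at the reactant end of the path; the geometries come from B3LYP-D3(BJ)/def2-SVP. -0.9 kcal/mol: by so much this step's barrier moves from B3LYP/def2-SVP, 81.1 kcal/mol, to B3LYP-D3(BJ)/def2-SVP, 80.2 kcal/mol. Among the 256 steps of its class computed alike the median move is -0.5 kcal/mol; between -1.8 kcal/mol and +0.2 kcal/mol lie eight of ten: this step lies inside that span. A small median move, -0.5 kcal/mol: what counts on a next step of this class computed alike is the allowance, 1.3 kcal/mol around the barrier at B3LYP/def2-SVP with the median added: it held in eight of ten or more of these steps. This step's own sum, 80.6 kcal/mol, misses its barrier at B3LYP-D3(BJ)/def2-SVP by 0.4 kcal/mol: within the allowance; taken as it is, the barrier at B3LYP/def2-SVP misses that at B3LYP-D3(BJ)/def2-SVP by 0.9 kcal/mol; this step is itself among the 256 steps counted.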